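We put the step on the board: `[Pd+:4]([c:2]1n(nc(C)c1/C=C1/C(=O)N(c2ccccc2)N=C1C)-c1ccccc1)(<-[OH:1][B-:5](O)(O)[c:3]1cccs1)<-[P:6](C)(c1ccccc1)C>>[Pd:4](<-[OH:1][B:5](O)O)(<-[P:6](c1ccccc1)(C)C)([c:3]1sccc1)[c:2]1n(-c2ccccc2)nc(c1/C=C1\C(C)=NN(C1=O)c1ccccc1)C` We walk in from the phenyl ring on the pyrazolone, cross the methine link to the pyrazole, and land on C2, the ring carbon held by Pd4. Pd4 carries dimethylphenylphosphine through P6. On the remaining side O1 gives both its electrons to Pd4, and O1 belongs to a boronate whose other arms are hydroxyl groups and a thienyl ring. At the start C3 is bound to B5 and already reaches the fourth site on Pd4. The change drawn is a transmetalation from boron to palladium. C3 leaves B5 for Pd4. Behind both geometries and energies stands a neural network potential named OrbMol v2.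

The forecaster saw a square-planar palladium cation and a tetrahedral borate tied to it through O1, closing a tight four-membered ring of Pd4, O1, B5 and C3. Much of the approach looked paid for already, which left a compression of Pd4-C3, a stretch of C3-B5 and a relaxation of boron toward a trigonal shape. The thienyl carbon seemed a good migrating group, its ring stabilising the developing charge at the ipso position while the cationic metal pulled hard on it. Against that stood the strong phosphorus donor opposite C3, the strained ring and the pyrazolyl group next door, and the forecaster settled on a low barrier. The product looked clearly downhill, with the charges neutralised and a strong metal-carbon bond gained, though the weakly held boric acid and the new carbon opposite phosphorus limited the gain. At the saddle the forecaster pictured the forming bond nearly complete and the breaking bond only moderately stretched, a fairly early transfer.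

Only this step of the coupling was computed, starting from the bound boronate. We begin with the geometry around the metal. Around Pd4, C3 faces P6 and O1 faces C2 at the saddle. Pd4-C3 is 2.29 Å at the start, 2.12 Å at the saddle and 2.03 Å at the end. On the forming bond at the transition state the forecaster named 2.25 Å, which is 0.13 Å too long. At the start C3-B5 is 1.67 Å, at the saddle point 1.98 Å. For the breaking bond at the transition state the forecast was 1.87 Å, 0.11 Å too short. We follow the rest of the four-membered ring next. The angle C3-Pd4-O1 runs from 71° through 77° at the saddle point to 86°. At the start Pd4-O1 is 2.12 Å, at the saddle point 2.14 Å. B5-O1 goes from 1.55 Å at the start to 1.49 Å in the transition state and to 1.40 Å at the end. At the start the total of the angles between the oxygens at B5 is 330°, at the saddle point 341°, at the end 360°. At the start Pd4-P6 is 2.27 Å, at the transition state 2.32 Å, at the end 2.38 Å. The potential stands in for ωB97M-V in def2-TZVPD. Now we read the energies off the board. Barriers start from the starting minimum, as gas-phase electronic energy, unless noted. We find a 5.4 kcal/mol barrier in electronic energy. The barrier is that of a single starting conformer. On the barrier in electronic energy the forecaster named 10.0 kcal/mol, which is 4.6 kcal/mol too high. Alongside it we write 4.1 kcal/mol as the free energy of activation at 298 K (Grimme's treatment of low modes). The end lies 9.4 kcal/mol below the start in electronic energy. The guess of -14.0 kcal/mol for the end minus the start in electronic energy turned out 4.6 kcal/mol too low. The same profile carries a barrier of 14.8 kcal/mol in electronic energy for the way back. In free energy at 298 K the end lies at -11.1 kcal/mol against the start.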